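Put yourself in the forecaster's seat, with nothing but two drawn molecules in front of you. The forecaster thought at once of a ring closure in which the carbon end and the oxygen end of one molecule add across the double bond of the other. You can read the bookkeeping off the drawing yourself. The whole change is `C=C[C:4]#[N+:9][O-:6].CO/[CH:1]=[CH:3]/C#N>>C=C[C:4]1=[N:9][O:6][C@@H:3](C#N)[C@@H:1]1OC`. The bond C4-C1 forms and the bond O6-C3 forms, and the product holds a ring of five atoms with a methoxy group on C1 and a cyano group on C3. To fix the names, partner A is `C=C[C:4]#[N+:9][O-:6]`, which bears C4, O6 and N9, and partner B is `CO/[CH:1]=[CH:3]/C#N`, which bears C1 and C3.

How did the reasoning go from there? The forecaster reasoned that the methoxy group would push electron density from C1 toward C3, and that the cyano group would pull the same way. It reasoned that the matched pairing would put the oxygen on C1 and the carbon on C3, which it thought to be the opposite of the pairing asked about. The barrier should therefore sit somewhat above that of a plain addition of this type, in the forecaster's view. The forecaster argued that the vinyl group on C4 would make its molecule somewhat more reactive, so the expected climb stayed moderate. The carbon-carbon contact was expected to be the tighter of the two, and the oxygen was expected to hang back. Both new bonds should still be long against their final lengths, so the forecaster pictured a saddle point on the early side.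

Now to the calculation, and geometry comes before energy. Where does the carbon-carbon contact stand? The optimised saddle point has a C4-C1 distance of 2.06 Å at the transition state, and the same bond ends at a C4-C1 distance of 1.52 Å at the product end of the path. On this length, the blind forecast of 2.15 Å for C4-C1 at the transition state was 0.09 Å too long, which counts as a hit. And the oxygen end? There you find an O6-C3 distance of 2.30 Å, against an O6-C3 distance of 1.44 Å at the product end of the path. The blind forecast of 2.40 Å for O6-C3 at the transition state was 0.10 Å too long, which counts as a hit.

How far have the two bonds come in electronic terms? One convention is needed here: the charges are IAO charges and the bond orders are of Wiberg's kind, in the IAO basis, at B3LYP-D3(BJ)/def2-SVP. Counted that way, C4-C1 has covered 41% of the way to its product bond order at the transition state, while O6-C3 has covered 25% of the way to its product bond order. For the pair, the two forming bonds have made 33% of their change in bond order on average. As to where the saddle point lies on the path, the blind forecast that the transition state would be early holds: the saddle point is early.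

What does the climb cost? Before any energy, the convention: barriers are counted from the separated molecules; unless something else is named they are given in enthalpy, in the gas phase, at ωB97M-V/def2-TZVP//B3LYP-D3(BJ)/def2-SVP. You can take the cost apart into what it takes to bend each molecule and what they give back on meeting: the 23.0 kcal/mol of electronic energy to distort partner A, the 9.0 kcal/mol of electronic energy to distort partner B and the electronic interaction energy of -18.5 kcal/mol between them add up to the barrier of 13.5 kcal/mol in electronic energy above the separated molecules at B3LYP-D3(BJ)/def2-SVP in the gas phase. With the better treatment of the energy, the calculation arrives at a barrier of 19.0 kcal/mol in enthalpy above the separated molecules at ωB97M-V/def2-TZVP//B3LYP-D3(BJ)/def2-SVP in the gas phase. For that height, the blind forecast of 16.0 kcal/mol for the barrier in enthalpy above the separated molecules at ωB97M-V/def2-TZVP//B3LYP-D3(BJ)/def2-SVP in the gas phase was 3.0 kcal/mol too low.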